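Two bonds have to be made in `c1csc([C:8]#[N+:6][O-:2])c1.C[Se][CH:9]=[CH2:5]>>C[Se][C@H:9]1[O:2][N:6]=[C:8](c2cccs2)[CH2:5]1`: C8-C5 and O2-C9. No bond is cut outright. C5-C9 drops to a single bond, and C8-N6, drawn triple on the left, stands double on the right. The formal charges on N6 and O2 are gone from the drawing of the product. The thiophene ring stays on C8, the methylseleno group stays on C9, and O2, N6, C8, C5 and C9 end up as a five-membered ring.

As drawn, from left to right, this step is a 1,3-dipolar cycloaddition of a nitrile oxide to an alkene.

As someone who makes rings like this one, I have plain questions. How high is the saddle point on the way there? How far does that number differ from one level to the next? And what lies between the two ends of the step at each level?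

The saddle point and the minima on both sides were optimised at B3LYP-D3(BJ)/def2-SVP, and every other level is a single point on those geometries. At the saddle point the reacting atoms form a ring of five atoms. The level is B3LYP-D3(BJ)/def2-SVP in the gas phase, the energies are given in electronic energy and a barrier is counted from the separated molecules, unless something else is named.

My starting figure is a 7.6 kcal/mol barrier in electronic energy above the separated molecules at B3LYP-D3(BJ)/def2-SVP in the gas phase. The first single point carries a 14.4 kcal/mol barrier in electronic energy above the separated molecules at B3LYP/def2-SVP//B3LYP-D3(BJ)/def2-SVP in the gas phase. Beside it I put a 12.4 kcal/mol barrier in electronic energy above the separated molecules at B3LYP/6-31G(d)//B3LYP-D3(BJ)/def2-SVP in the gas phase. A different functional name enters with an 8.2 kcal/mol barrier in electronic energy above the separated molecules at PBE0-D3(BJ)/def2-SVP//B3LYP-D3(BJ)/def2-SVP in the gas phase. The remaining two levels share a basis set, and the first of them brings a 15.2 kcal/mol barrier in electronic energy above the separated molecules at M06-2X/def2-TZVP//B3LYP-D3(BJ)/def2-SVP in the gas phase. Its partner brings a 12.5 kcal/mol barrier in electronic energy above the separated molecules at ωB97M-V/def2-TZVP//B3LYP-D3(BJ)/def2-SVP in the gas phase.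

Now the two ends of the step, in the same order of levels. My starting figure here is a reaction energy of -44.1 kcal/mol in electronic energy between the separate, relaxed molecules of the two sides at B3LYP-D3(BJ)/def2-SVP in the gas phase. The first single point carries a reaction energy of -37.6 kcal/mol in electronic energy between the separate, relaxed molecules of the two sides at B3LYP/def2-SVP//B3LYP-D3(BJ)/def2-SVP in the gas phase. Beside it stands a reaction energy of -42.8 kcal/mol in electronic energy between the separate, relaxed molecules of the two sides at B3LYP/6-31G(d)//B3LYP-D3(BJ)/def2-SVP in the gas phase. The different functional name brings a reaction energy of -50.4 kcal/mol in electronic energy between the separate, relaxed molecules of the two sides at PBE0-D3(BJ)/def2-SVP//B3LYP-D3(BJ)/def2-SVP in the gas phase. The pair with the shared basis set opens with a reaction energy of -47.1 kcal/mol in electronic energy between the separate, relaxed molecules of the two sides at M06-2X/def2-TZVP//B3LYP-D3(BJ)/def2-SVP in the gas phase. Its partner brings a reaction energy of -51.5 kcal/mol in electronic energy between the separate, relaxed molecules of the two sides at ωB97M-V/def2-TZVP//B3LYP-D3(BJ)/def2-SVP in the gas phase.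

What does each level do to the barrier, set beside the level where the geometry was found? For the first single point, in electronic energy in the gas phase, the change from B3LYP-D3(BJ)/def2-SVP to B3LYP/def2-SVP//B3LYP-D3(BJ)/def2-SVP raises the barrier, counted from the separated molecules, by 6.8 kcal/mol. For the second, in electronic energy in the gas phase, the change from B3LYP-D3(BJ)/def2-SVP to B3LYP/6-31G(d)//B3LYP-D3(BJ)/def2-SVP raises the barrier, counted from the separated molecules, by 4.8 kcal/mol. Turning to the third, in electronic energy in the gas phase, the change from B3LYP-D3(BJ)/def2-SVP to PBE0-D3(BJ)/def2-SVP//B3LYP-D3(BJ)/def2-SVP moves the barrier, counted from the separated molecules, by 0.6 kcal/mol: the two values count as about the same. Of the pair with the shared basis set, in electronic energy in the gas phase, the change from B3LYP-D3(BJ)/def2-SVP to M06-2X/def2-TZVP//B3LYP-D3(BJ)/def2-SVP raises the barrier, counted from the separated molecules, by 7.6 kcal/mol. And for its partner, in electronic energy in the gas phase, the change from B3LYP-D3(BJ)/def2-SVP to ωB97M-V/def2-TZVP//B3LYP-D3(BJ)/def2-SVP raises the barrier, counted from the separated molecules, by 4.9 kcal/mol.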